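The question is which bonds change, and between which named atoms, in the step `[H]/N=[C:8](/N)[CH:3](N)/[C:9](C)=[CH:6]\[CH3:5]>>C/[C:9]([CH:6]=[CH2:5])=[CH:3]/N.[H]/N=[CH:8]/N`. As drawn, C8 is the carbon of an amidine group: it bears an imino group, an amino group and C3. C3 bears one hydrogen, a second amino group and C9. C9 carries a methyl group and is double-bonded to C6, and C6 bears one hydrogen and a second methyl group, whose carbon is C5 and one of whose hydrogens is H5. A class here gathers steps in which the same bonds change; in this step a carbon-hydrogen bond forms, a carbon-carbon bond breaks, a carbon-hydrogen bond breaks, two carbon-carbon single bonds become double bonds and a carbon-carbon double bond becomes a single bond; its fellow members are steps that start from one molecule, from two public data sets, recomputed here. Of a structure only the changing bonds, and which of them have an atom in common, decide on membership; 9 non-hydrogen atoms is the largest member's size. C3-C8 breaks, which cuts the one molecule in two. C5-H5 breaks and C8-H5 forms. At the saddle point the reacting atoms C3, C8, H5, C5, C6 and C9 form a ring of six atoms. One product, `[CH2:5]=[CH:6]/[C:9](C)=[CH:3]\N`, is a diene: C5-C6 rises to a double bond and C3-C9 rises to a double bond, while C9-C6 drops to a single bond, and C5 is now a methylene end. The other product, `[H]/N=[CH:8]/N`, is formamidine, in which C8 now bears the former H5 in the place of C3. Both barriers count from the minimum at the reactant end of the path, at B3LYP-D3(BJ)/def2-SVP in the gas phase, with geometries and harmonic frequencies of that level; in this class one molecule passes through the saddle point. The energy that vibrations keep at absolute zero, the zero-point energy, differs between starting point and saddle point: that difference is added to the electronic barrier. The electronic barrier of this step, 62.5 kcal/mol, becomes 57.6 kcal/mol with zero-point energy: the correction amounts to -4.9 kcal/mol. 30 steps counted for the class: a median correction of -4.6 kcal/mol, four in five between -5.7 kcal/mol and -3.9 kcal/mol; this step's correction lies inside that range. A margin of 1.1 kcal/mol around the electronic barrier less 4.6 kcal/mol took in at least four in five of these steps: keep it for a further step. Applied here the rule yields 57.9 kcal/mol, the calculation 57.6 kcal/mol; that leaves 0.3 kcal/mol, which is inside the margin. With the geometries unchanged, a better level, ωB97M-V/def2-TZVP, gives this step an electronic barrier of 70.6 kcal/mol.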